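The methoxycarbonyl member is drawn as `COC(=O)[N-:2]/[N+:1](C)=[N:7]/C.COC(=O)[CH:5]=[CH2:3]>>COC(=O)[N:2]1[N:1](C)[N:7](C)[CH2:3][C@@H:5]1C(=O)OC`, and the acetoxy member as `COC(=O)[N-:2]/[N+:1](C)=[N:7]/C.CC(=O)O[CH:5]=[CH2:3]>>COC(=O)[N:2]1[N:1](C)[N:7](C)[CH2:3][C@@H:5]1OC(C)=O`. The two reactions shown share their class: either one, taken from left to right as drawn, is a 1,3-dipolar cycloaddition of an azimine to an alkene.

One group is changed between the two: the group on C5 of the alkene. The methoxycarbonyl member has a methoxycarbonyl group there, joined to C5 through its carbonyl carbon; the acetoxy member has an acetoxy group, joined to C5 through its single-bonded oxygen. On the left-hand side of each reaction stand two molecules. One is the same azimine in both members: a chain of three nitrogens, N2, N1 and N7, with a positive formal charge on N1, a negative one on N2 and a double bond N7-N1. The other is the alkene, with C3 as its methylene end and C5 as the carbon holding the changed group, the two joined by a double bond. On the right-hand side of each stands one molecule with a five-membered ring of three nitrogens and two carbons, and it carries no formal charges. Its bonds N7-C3 and N2-C5 are new. N7-N1 drops to a single bond, and C3-C5 drops to a single bond. The changed group is on C5 on both sides, so it sits directly on an atom whose bonds change: on the left on a carbon of the double bond, on the right on the ring carbon that holds the new bond to N2.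

A reaction energy is, for both members, the difference between the separate, relaxed molecules of the two sides, left-hand side subtracted from right-hand side; reactants and products keep their gas-phase structures, and the solvent model is applied to these in a single-point calculation; the level B3LYP-D3(BJ)/def2-SVP and electronic energy are common to the four reaction energies; two reaction energies within 1.0 kcal/mol of each other are too close to call; otherwise the more negative one is named as the lower. In the gas phase the reaction energy of the methoxycarbonyl member is -46.7 kcal/mol and that of the acetoxy member -50.1 kcal/mol: a difference of 3.4 kcal/mol, and the acetoxy member lies lower. In a conductor-like polarizable continuum model of toluene the methoxycarbonyl member shows a reaction energy of -43.3 kcal/mol, the acetoxy member one of -46.7 kcal/mol; the two differ by 3.4 kcal/mol, with the acetoxy member the lower. On paper, the acetoxy member's reaction forwards and the methoxycarbonyl member's backwards add up to an exchange, whose energy is the acetoxy member's reaction energy less the methoxycarbonyl member's. Between the gas phase and the conductor-like model of toluene the shifts in reaction energy are +3.4 kcal/mol for the methoxycarbonyl member, +3.4 kcal/mol for the acetoxy member; the difference is -3.4 kcal/mol both times: unchanged to the tenth. For this class the count runs over 289 pairs, which draw on 214 reactions: the median sizes are 3.3 kcal/mol for the shift of a reaction energy and 0.5 kcal/mol for the change of a difference; in eight pairs out of ten the change stays at 0.9 kcal/mol or less; a lower member can be named in the gas phase in 224 pairs: in the conductor-like model of toluene the same member is lower in 207, the other in none, and the call is too close in 17; that count includes this pair. Given a further pair from this class, take the difference as it stands in the gas phase and use that value in the conductor-like model of toluene: eight pairs out of ten stay within 0.9 kcal/mol; in 207 of the 224 ranked pairs the lower member stays the same; the 0.5 kcal/mol of a difference compares with 3.3 kcal/mol for a reaction energy on its own: at least double; the 0.9 kcal/mol reflects how the differences scatter, not how accurate the continuum model is. In this pair the difference is the same to the tenth at both settings, within the rule's 0.9 kcal/mol; and the acetoxy member keeps the lower reaction energy from the gas phase to the conductor-like model of toluene.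

How often such an estimate holds was counted on some computed cases of the class; for further cases it may hold less often.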